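The forecaster thought at once of a vinyl group handed from one acetal oxygen to the other. The reaction it looked at is `C=[CH:3][O:5][CH2:4][O:2]CN>>[O:5]=[CH2:4].C=[CH:3][O:2]CN`, with the reactant `C=COCOCN` on one side and `C=O` plus `C=COCN` on the other.

What can be read off the drawing? C3 is the inner carbon of the vinyl group and is bonded to O5. O5 is bonded to the methylene carbon C4, and C4 is bonded to O2, which bears the aminomethyl group. C3-O2 forms, C3-O5 breaks and C4-O2 breaks. C4-O5 rises to a double bond, which makes the small product. The four reacting atoms C3, O5, C4 and O2 close a ring of four atoms at the transition state.

How high did the barrier seem from the structures alone? The forecaster reasoned that a tight four-centre arrangement would carry a penalty and give poor orbital overlap. It reasoned that the substituents would help only a little. The vinyl group was mistakenly expected to spread positive character on C3 (that carbon is itself vinylic, not allylic, so it gets no such delocalisation), and the aminomethyl group was expected to make O2 a slightly better nucleophile toward C3. The forecaster judged that lone-pair donation from O5 would support the developing carbonyl at C4. None of this, the forecaster thought, would make the step an easy ionic fragmentation, so it expected a high barrier.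

What did the transition state seem to look like? The forecaster argued that the saddle point should sit near the middle between the two sides. It expected both C3-O2 and C4-O2 to be strongly stretched, and it expected the forming bond to be slightly the longer of the two.

The RGD1 data set gives the saddle point and the energies: electronic energies at B3LYP-D3/TZVP in the gas phase, each side as the set optimised it, each molecule on its own. Ours, on the set's geometries, are the bond orders (Wiberg, IAO basis) and the IAO charges, at B3LYP-D3(BJ)/def2-SVP. The set assigned the saddle point to this reaction with a trained classifier, and it reports no path followed from it at a DFT level.

How long is the new bond at the saddle point? The optimised structure has C3-O2 at 1.69 Å at the transition state, and the forecast of 2.05 Å for C3-O2 was 0.36 Å too long.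

What of the bond that C3 gives up? C3-O5 at the transition state, 1.86 Å, is longer than C3-O2, 1.69 Å.

And the acetal bond to O2? In the same structure one finds C4-O2 at 1.55 Å at the transition state. The forecast of 1.95 Å for C4-O2 was 0.40 Å too long.

What do the bond orders say of the ring? The two bonds at C3 come with a C3-O2 bond order of 0.60 and a C3-O5 bond order of 0.44. At C4 the analysis shows a C4-O2 bond order of 0.74 and a C4-O5 bond order of 1.19.

How far has each bond come? Around C3, C3-O2 has made 55% of its change in bond order, and C3-O5 has made 59% of its change in bond order. At the transition state, C3-O5 and C3-O2 are about equally far along. For the third bond, C4-O2 has made 25% of its change in bond order at the transition state, and at the transition state, C4-O2 is less advanced than C3-O5. On average the three forming and breaking bonds stand at 46% of their change in bond order at the transition state. The spread among the bonds is expressed by a synchronicity of 0.77 at the transition state.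

Where does that place the saddle point between the two sides? The blind forecast that the transition state would be central holds: the transition state is central.

What do the energies look like? Between the reactant and the two products the data set has a 14.8 kcal/mol reaction energy. For the way back it has a 52.5 kcal/mol reverse barrier above the separate products. In the forward direction the calculation gives a barrier of 67.2 kcal/mol above the reactant, and the blind forecast of 48.0 kcal/mol for the barrier was 19.2 kcal/mol too low.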